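In `C[N-:7][N+:5]#[C:2]C(F)(F)F.FC[C:3]#[CH:8]>>C[n:7]1[n:5][c:2](C(F)(F)F)[c:3](CF)[cH:8]1` two bonds have to be made, C2-C3 and N7-C8, and as drawn none breaks outright. C2-N5 and C3-C8 are drawn as triple bonds in the reactants, and both stand as ring bonds in the product. That product is a five-membered ring of N7, N5, C2, C3 and C8, with the methyl group on N7, the trifluoromethyl group on C2 and the fluoromethyl group on C3.

As drawn, from left to right, this step is a 1,3-dipolar cycloaddition of a nitrile imine to an alkyne.

A careful reader asks first where the structures come from. The saddle point and the minima on both sides were optimised at B3LYP-D3(BJ)/def2-SVP in the gas phase, and at the saddle point the reacting atoms form a ring of five atoms. Every other level named here is a single point on those geometries. Two questions are open: how high is this saddle point, and how far does that number differ from level to level?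

Unless something else is named, barriers are counted from the separated molecules and given in electronic energy, in the gas phase, at B3LYP-D3(BJ)/def2-SVP. What has to be known next is the height above the two reactants taken apart, and the calculation finds a 1.9 kcal/mol barrier above the separated molecules, in electronic energy at B3LYP-D3(BJ)/def2-SVP in the gas phase. A barrier also needs a stated start, so what does the count from the complex of the two partners give? Here the saddle point stands at a 7.0 kcal/mol barrier above the complex of the two partners, in electronic energy at B3LYP-D3(BJ)/def2-SVP in the gas phase. How much does the choice of start amount to? Counted from the complex of the two partners the barrier in electronic energy at B3LYP-D3(BJ)/def2-SVP in the gas phase is 5.1 kcal/mol higher than counted from the separated molecules. One caution: in a basis of this size each partner borrows the other's basis functions once the two are close, which lowers the complex and the transition state by a few kcal/mol against the separated molecules (basis-set superposition). And the step as a whole, from reactants to ring? For that the calculation arrives at a reaction energy that comes to -119.0 kcal/mol between the separate, relaxed molecules of the two sides, in electronic energy at B3LYP-D3(BJ)/def2-SVP in the gas phase.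

Now the single points, and the same questions for each. What does B3LYP/6-31G(d) make of this saddle point? The answer is a 6.4 kcal/mol barrier above the separated molecules, in electronic energy at B3LYP/6-31G(d)//B3LYP-D3(BJ)/def2-SVP in the gas phase. Set against B3LYP-D3(BJ)/def2-SVP, B3LYP/6-31G(d)//B3LYP-D3(BJ)/def2-SVP raises the barrier, counted from the separated molecules, by 4.5 kcal/mol; both barriers are in electronic energy in the gas phase. For the step as a whole, this single point brings a reaction energy that comes to -112.9 kcal/mol between the separate, relaxed molecules of the two sides, in electronic energy at B3LYP/6-31G(d)//B3LYP-D3(BJ)/def2-SVP in the gas phase.

One further single point remains. It comes out as a 0.6 kcal/mol barrier above the separated molecules, in electronic energy at B3LYP-D3(BJ)/6-31G(d)//B3LYP-D3(BJ)/def2-SVP in the gas phase. Set against B3LYP-D3(BJ)/def2-SVP, B3LYP-D3(BJ)/6-31G(d)//B3LYP-D3(BJ)/def2-SVP lowers the barrier, counted from the separated molecules, by 1.3 kcal/mol; both barriers are in electronic energy in the gas phase. The step as a whole stands at a reaction energy that comes to -119.0 kcal/mol between the separate, relaxed molecules of the two sides, in electronic energy at B3LYP-D3(BJ)/6-31G(d)//B3LYP-D3(BJ)/def2-SVP in the gas phase. Counting from the complex once again, the calculation has a 5.9 kcal/mol barrier above the complex of the two partners, in electronic energy at B3LYP-D3(BJ)/6-31G(d)//B3LYP-D3(BJ)/def2-SVP in the gas phase.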